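`COC(=O)O[C:9]1=[C:1](C(F)(F)F)[CH2:5][O:8][C:3](=O)[CH2:6]1`

The question is what number "the barrier" of this step stands for, and how high that number is. The ring alkene carbon C9 bears a carbonate group through oxygen, and the other alkene carbon, C1, bears a trifluoromethyl group. C5 is a methylene that joins C1 to the ring oxygen O8. C6 is a methylene that joins C9 to the carbonyl carbon C3. The step as drawn is `COC(=O)O[C:9]1=[C:1](C(F)(F)F)[CH2:5][O:8][C:3](=O)[CH2:6]1>>COC(=O)O[C:9]([C:1](C(F)(F)F)=[CH2:5])=[CH2:6].O=[C:3]=[O:8]`. The step drawn here, read from left to right, is a retro-hetero-Diels-Alder loss of carbon dioxide from a 3,6-dihydro-2-pyranone to a diene.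

Comparing the two sides, C6-C3 and C5-O8 break, C6-C9 and C1-C5 rise to double bonds, C9-C1 drops to a single bond, and O8-C3 rises to a double bond. The forecaster reasoned that the carbonate oxygen on C9 would help as C5-O8 stretches. The forecaster thought that this oxygen would stabilize positive character over C5, C1 and C9. It reasoned that the trifluoromethyl group on C1 would pull the other way. It judged that the two effects would partly cancel. The forecaster concluded that the barrier should lie somewhat below that of a purely hydrocarbon analogue. The forecaster reasoned that carbon dioxide and a conjugated diene would roughly pay back the two broken bonds. It thought that the groups on the two inner diene carbons would twist the diene out of full conjugation. The forecaster concluded that the reaction energy should come out mildly negative.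

For the energies that follow, the level is ωB97M-V/def2-TZVP//B3LYP-D3(BJ)/def2-SVP in the gas phase and the energies are given in electronic energy, unless something else is named; a barrier is counted from the reactant at its lowest located minimum. The calculation assigns the step a barrier in electronic energy above the reactant at its lowest located minimum at ωB97M-V/def2-TZVP//B3LYP-D3(BJ)/def2-SVP in the gas phase that comes to 44.0 kcal/mol. The blind forecast of 34.0 kcal/mol for the barrier in electronic energy above the reactant at its lowest located minimum at ωB97M-V/def2-TZVP//B3LYP-D3(BJ)/def2-SVP in the gas phase lies 10.0 kcal/mol under the calculated value.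

The count can also start elsewhere on the surface: the same saddle point then carries a barrier in electronic energy above the minimum at the reactant end of the path at ωB97M-V/def2-TZVP//B3LYP-D3(BJ)/def2-SVP in the gas phase that comes to 43.9 kcal/mol.

Next comes the choice of method, on unchanged geometries. The barrier in electronic energy above the reactant at its lowest located minimum in the gas phase, always with the saddle point and the minima on both sides as optimised at B3LYP-D3(BJ)/def2-SVP, comes to 39.2 kcal/mol at B3LYP-D3(BJ)/def2-SVP, 44.5 kcal/mol at M06-2X/6-311+G(d,p), 41.3 kcal/mol at PBE0-D3(BJ)/def2-TZVP, 43.4 kcal/mol at ωB97X-D/def2-TZVP and 44.0 kcal/mol at ωB97M-V/def2-TZVP. Against the geometry's own method, in electronic energy in the gas phase, the change from B3LYP-D3(BJ)/def2-SVP to M06-2X/6-311+G(d,p)//B3LYP-D3(BJ)/def2-SVP raises the barrier, counted from the reactant at its lowest located minimum, by 5.2 kcal/mol. In the same comparison, in electronic energy in the gas phase, the change from B3LYP-D3(BJ)/def2-SVP to PBE0-D3(BJ)/def2-TZVP//B3LYP-D3(BJ)/def2-SVP raises the barrier, counted from the reactant at its lowest located minimum, by 2.1 kcal/mol. Finally, in electronic energy in the gas phase, the change from B3LYP-D3(BJ)/def2-SVP to ωB97X-D/def2-TZVP//B3LYP-D3(BJ)/def2-SVP raises the barrier, counted from the reactant at its lowest located minimum, by 4.1 kcal/mol.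

Solvent models close this survey. For the first solvent, going from the gas phase to a conductor-like polarizable continuum model of acetonitrile at B3LYP-D3(BJ)/def2-SVP, in electronic energy, lowers the barrier, counted from the reactant at its lowest located minimum, by 2.3 kcal/mol. With the other model of that solvent, going from the gas phase to the SMD (solvation model based on density) continuum model of acetonitrile at B3LYP-D3(BJ)/def2-SVP, in electronic energy, lowers the barrier, counted from the reactant at its lowest located minimum, by 1.3 kcal/mol. For the second solvent, going from the gas phase to a conductor-like polarizable continuum model of toluene at B3LYP-D3(BJ)/def2-SVP, in electronic energy, lowers the barrier, counted from the reactant at its lowest located minimum, by 1.2 kcal/mol. Its other model gives this result: going from the gas phase to the SMD (solvation model based on density) continuum model of toluene at B3LYP-D3(BJ)/def2-SVP, in electronic energy, moves the barrier, counted from the reactant at its lowest located minimum, by 0.1 kcal/mol, which counts as about the same.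

There remains where the step leads. The path ends with a -0.6 kcal/mol reaction energy in electronic energy between the minima at the two ends of the path at ωB97M-V/def2-TZVP//B3LYP-D3(BJ)/def2-SVP in the gas phase. The same two ends also carry a -0.4 kcal/mol reaction energy in electronic energy between the minima at the two ends of the path at B3LYP-D3(BJ)/def2-SVP in the gas phase. The step also has a 2.0 kcal/mol reaction energy in electronic energy between the separate, relaxed molecules of the two sides at ωB97M-V/def2-TZVP//B3LYP-D3(BJ)/def2-SVP in the gas phase. The blind forecast of -4.0 kcal/mol for the reaction energy in electronic energy between the separate, relaxed molecules of the two sides at ωB97M-V/def2-TZVP//B3LYP-D3(BJ)/def2-SVP in the gas phase lies 6.0 kcal/mol under the calculated value.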